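Looking at `CS[C:1](=[S:2])[O:6][C@@H:9]1CC[CH2:3]1` on the board, the forecaster thought at once of a thermal syn elimination running through a cyclic arrangement of the reacting atoms. Let us read the drawing ourselves. The thiocarbonyl sulfur S2 sits on C1, C1 carries O6, and O6 is bonded to the ring carbon C9. The neighbour of C9 in the four-membered carbon ring is C3, and C3 bears H3. To reach `CS[C:1]([SH:2])=[O:6]` and `C1C[CH:3]=[CH:9]1`, H3-S2 forms, H3-C3 breaks and C9-O6 breaks. In the same step C3-C9 rises to a double bond, O6-C1 rises to a double bond, and C1-S2 drops to a single bond.

The forecaster reasoned that the small carbon ring would already place C3 and C9 in a roughly eclipsed syn relationship, so that the conformational price should be small. Against that, the forecaster argued that putting a double bond into a four-membered ring would cost energy, and it expected a barrier somewhat above that of a simple acyclic secondary substrate. For the geometry, the forecaster pictured the carbon-oxygen bond as considerably extended. The carbon-hydrogen bond was expected to be stretched only moderately, since the forecaster thought that a soft sulfur could accept the hydrogen over a long distance. The forecaster judged that the saddle point would be balanced between the two sides, so it guessed a central one.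

Now we turn to the optimised saddle point. The reacting atoms form a ring of six atoms there, with an angle H3-C3-C9-O6 of 9° at the transition state and a single imaginary frequency of 483i cm-1. We take the oxygen side of the ring, where we find C9-O6 measuring 1.44 Å at the reactant end of the path and then C9-O6 measuring 2.14 Å at the transition state. On this length, the forecast of 2.05 Å for C9-O6 is 0.09 Å shorter than the calculated value and counts as a hit. Next we look at the hydrogen that is handed over. Its old bond starts with H3-C3 measuring 1.10 Å at the reactant end of the path, and the saddle point has H3-C3 measuring 1.24 Å at the transition state. The forecast of 1.38 Å for H3-C3 is 0.14 Å longer than the calculated value and counts as a hit. Toward the sulfur the same structure shows H3-S2 measuring 1.80 Å.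

How high does this ring sit? We fix our convention once: what follows is electronic energy at ωB97X-D/def2-TZVP on geometries from B3LYP-D3(BJ)/def2-SVP in the gas phase wherever nothing else is named, with each barrier counted from the reactant at its lowest located minimum. The climb comes out as a barrier of 43.6 kcal/mol in electronic energy above the reactant at its lowest located minimum at ωB97X-D/def2-TZVP//B3LYP-D3(BJ)/def2-SVP in the gas phase. As for the height, the blind forecast of 40.0 kcal/mol for the barrier in electronic energy above the reactant at its lowest located minimum at ωB97X-D/def2-TZVP//B3LYP-D3(BJ)/def2-SVP in the gas phase lies 3.6 kcal/mol under the calculated value.

What is left is how far along the path the saddle point lies. A word on our bookkeeping: charges are IAO charges and bond orders are Wiberg bond orders in the IAO basis, at B3LYP-D3(BJ)/def2-SVP. For the oxygen side, C9-O6 has covered 71% of the way to its product bond order at the transition state. For the hydrogen, H3-C3 has covered 39% of the way to its product bond order, and H3-S2 has covered 34% of the way to its product bond order. Over all of them, the three forming and breaking bonds have made 48% of their change in bond order on average. Regarding the position, the blind forecast that the transition state would be central holds: this is a central transition state.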